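Which groups sit on the reacting atoms? The reaction as drawn is `Fc1ccccc1[C:7]#[N+:8][S-:5].C[C:6](C)=[CH2:9]>>C[C:6]1(C)[C:7](c2ccccc2F)=[N:8][S:5][CH2:9]1`. One reactant is a nitrile sulfide, a chain of three atoms in the order C7, N8, S5. C7 carries a phenyl ring with a fluorine on the ring carbon next to the point of attachment, and it is joined to N8 by a triple bond. N8 bears a formal positive charge and S5 a formal negative charge, and S5 carries no group at all. The other reactant is isobutene. Its double bond has two unlike ends: C6 carries two methyl groups, and C9 is a methylene end with two hydrogens.

Which atom joins which? The product settles that. C7 is bonded to C6 and S5 to C9, so the carbon with the fluorophenyl group meets the dimethyl carbon and the sulfur meets the methylene end. Hence C7-C6 forms and S5-C9 forms: two bonds form, and none breaks. The chain and the double bond are closed into a five-membered ring of C6, C7, N8, S5 and C9.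

What becomes of the bonds that stay? C6-C9 drops to a single bond. C7-N8 is drawn as a triple bond in the reactant and as a double bond in the product. The nitrogen-sulfur bond stays in place and is drawn single on both sides. The product is drawn with no formal charges. C6 now carries four carbons: its two methyl groups, C7 and C9. C9 stands in the ring between C6 and S5, and the fluorophenyl group stays on C7 with its own bonds untouched.

How high is the barrier to this step?

No structure was relaxed in a solvent: each number there rests on single points at the gas-phase geometries and is set against the gas phase; energies are electronic, at B3LYP-D3(BJ)/def2-SVP, the barrier counted from the complex of the two partners; 0.5 kcal/mol or less counts as about the same. The calculation gives the step a barrier of 17.4 kcal/mol in the gas phase. The conductor-like model raises the barrier by 1.6 kcal/mol in acetonitrile and raises it by 0.7 kcal/mol in toluene. SMD raises the barrier by 1.8 kcal/mol in acetonitrile and raises it by 1.0 kcal/mol in toluene. The conductor-like model and SMD lie within 0.5 kcal/mol of each other in the barrier, for each solvent.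

Charges are IAO charges. The labelled atoms are C7, N8 and S5 of the nitrile sulfide and C6 and C9 of isobutene, and at them C7-C6 forms, S5-C9 forms, C6-C9 drops to a single bond and C7-N8 is drawn triple in the reactant and double in the product. The labelled atoms bear about as much charge, whatever its sign, at the transition state as at the reactant end of the path. In every 100 steps computed alike whose labelled atoms bear about as much charge, signs aside, at the transition state, acetonitrile in the conductor-like model lowers the barrier in 48, raises it in 17 and leaves it about the same in 35: this step belongs to the 17 with the higher barrier; in SMD acetonitrile raises this step's barrier.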